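`C[B@H-:4](c1ccc(Cl)cc1)[N+:9](C)=[CH2:5]`

Start with the left-hand structure. Boron B4 carries a methyl group, a para-chlorophenyl ring and the hydrogen H4, and it is joined to nitrogen N9. N9 carries a methyl group of its own and a double bond to the methylene carbon C5. B4 has a formal negative charge and N9 a formal positive one. The step as drawn is `C[B@H-:4](c1ccc(Cl)cc1)[N+:9](C)=[CH2:5]>>C[B:4](c1ccc(Cl)cc1)[N:9](C)[CH3:5]`. On the right, the former H4 is bonded to C5 and neither B4 nor N9 carries a charge. So C5 has become a second methyl group on nitrogen. H4-C5 forms, B4-H4 breaks, and C5-N9 drops to a single bond. The ring and the methyl group on boron stay where they are, and so does the methyl group already on nitrogen. H4 starts on boron and ends on carbon, at the two ends of the boron-nitrogen-carbon chain.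

As drawn, from left to right, this step is a hydride shift from boron to carbon in the Lewis adduct of a borane and an imine. The step starts from the Lewis adduct of the borane and the imine, and the B-N bond stays; the saddle point and the path are computed here for that adduct alone, in the gas phase.

How high is the saddle point between these two ends? Which number earns the name of the barrier once the vibrations and the temperature terms are counted in? How far does each kind of energy move that height? And where does the path end?

Unless the sentence names something else, read every energy as electronic energy at ωB97M-V/def2-TZVP on geometries from B3LYP-D3(BJ)/def2-SVP in the gas phase and every barrier as measured from the reactant at its lowest located minimum. For this hydrogen shift, the calculation gives a 29.4 kcal/mol barrier in electronic energy above the reactant at its lowest located minimum at ωB97M-V/def2-TZVP//B3LYP-D3(BJ)/def2-SVP in the gas phase. This opening figure leaves the vibrations of the molecule out of the count.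

Zero-point energy is the vibrational energy that a molecule keeps even at absolute zero. With that term counted in, the step has a 27.8 kcal/mol barrier in electronic energy with zero-point energy above the reactant at its lowest located minimum at ωB97M-V/def2-TZVP//B3LYP-D3(BJ)/def2-SVP in the gas phase. Going from electronic energy to electronic energy with zero-point energy at B3LYP-D3(BJ)/def2-SVP in the gas phase lowers the barrier, counted from the reactant at its lowest located minimum, by 1.6 kcal/mol.

Enthalpy comes next, and the same saddle point stands at a 27.7 kcal/mol barrier in enthalpy above the reactant at its lowest located minimum at ωB97M-V/def2-TZVP//B3LYP-D3(BJ)/def2-SVP in the gas phase. Going from electronic energy to enthalpy at B3LYP-D3(BJ)/def2-SVP in the gas phase lowers the barrier, counted from the reactant at its lowest located minimum, by 1.7 kcal/mol.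

For a chemist planning a reaction, free energy is the usual currency. Here the step has a 28.5 kcal/mol barrier in free energy (harmonic, 1 atm) above the reactant at its lowest located minimum at ωB97M-V/def2-TZVP//B3LYP-D3(BJ)/def2-SVP in the gas phase. Going from electronic energy to free energy (harmonic, 1 atm) at B3LYP-D3(BJ)/def2-SVP in the gas phase moves the barrier, counted from the reactant at its lowest located minimum, by 0.9 kcal/mol: the two values count as about the same.

The low modes can be handled in another way, and that treatment brings a 28.1 kcal/mol barrier in free energy (low modes after Grimme, 1 atm) above the reactant at its lowest located minimum at ωB97M-V/def2-TZVP//B3LYP-D3(BJ)/def2-SVP in the gas phase. Going from electronic energy to free energy (low modes after Grimme, 1 atm) at B3LYP-D3(BJ)/def2-SVP in the gas phase lowers the barrier, counted from the reactant at its lowest located minimum, by 1.3 kcal/mol.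

The standard state is the remaining setting. With the harmonic treatment, the other standard state brings a 28.5 kcal/mol barrier in free energy (harmonic, 1 M) above the reactant at its lowest located minimum at ωB97M-V/def2-TZVP//B3LYP-D3(BJ)/def2-SVP in the gas phase. With the low modes treated after Grimme, the same standard state brings a 28.1 kcal/mol barrier in free energy (low modes after Grimme, 1 M) above the reactant at its lowest located minimum at ωB97M-V/def2-TZVP//B3LYP-D3(BJ)/def2-SVP in the gas phase.

That leaves the far end of the path, where the former H4 sits on C5.

The path closes with a reaction energy that comes to -31.9 kcal/mol in electronic energy between the minima at the two ends of the path at ωB97M-V/def2-TZVP//B3LYP-D3(BJ)/def2-SVP in the gas phase. The step also shows a reaction energy that comes to -32.7 kcal/mol in electronic energy between the minima at the two ends of the path at B3LYP-D3(BJ)/def2-SVP in the gas phase.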